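Notes to self on this step, drawn with its labels: `CC(C)(C)[N+:9](=[CH2:1])[O-:8].O=C[CH:3]=[CH2:7]>>CC(C)(C)[N:9]1[CH2:1][C@@H:3](C=O)[CH2:7][O:8]1`.

On seeing these structures the forecaster thought of the carbon-carbon double bond beside the formyl group as polarised and electron-poor, with C7 as its electrophilic end. The forecaster reasoned that O8 was the most nucleophilic site of the dipole.

The step drawn here, read from left to right, is a 1,3-dipolar cycloaddition of a nitrone to an alkene. Partner A is `[CH2:1]=[N+:9]([O-:8])C(C)(C)C`, which bears C1, O8 and N9, and partner B is `[CH2:7]=[CH:3]C=O`, which bears C3 and C7.

Read the atoms off before going on. N9 carries the tert-butyl group and sits between C1 and O8 in partner A. C3 carries the formyl group and C7 is the terminal methylene end of partner B. C1-C3 and O8-C7 are the two new bonds, and they close a five-membered ring running N9, C1, C3, C7, O8 and back to N9. C1-N9 and C3-C7 each drop to a single bond. The formyl group stays on C3, so it ends up on the ring carbon next to C1.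

From those two sites the forecaster expected O8-C7 to be the shorter of the forming bonds at the transition state, with C1-C3 the longer one. It judged that the polarised alkene and its unsubstituted terminal carbon would keep the barrier down. The forecaster reasoned that long forming bonds and only partly disrupted pi systems would place the transition state early.

Now the saddle point itself. The optimised structure has a single imaginary frequency of 384i cm-1. Its reacting atoms form a ring of five atoms, on the exo path, with the formyl group s-trans to the reacting C3-C7 double bond. Along the path the bonds change in one stage.

Take the new carbon-carbon bond: the calculation puts C1-C3 at 2.20 Å at the transition state. The forecast of 2.38 Å for C1-C3 was 0.18 Å too long. Next comes C1-C3 at 1.55 Å at the product end of the path. The carbon-oxygen bond comes out with O8-C7 at 1.94 Å at the transition state. The forecast of 2.02 Å for O8-C7 was 0.08 Å too long, which counts as a hit. The ring then closes with O8-C7 at 1.43 Å at the product end of the path.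

One note on terms before the bond orders: the charges are IAO charges and the bond orders are of Wiberg's kind, in the IAO basis, at B3LYP-D3(BJ)/def2-SVP. How far have the bonds changed at the saddle point? The two forming ones show C1-C3 with a bond order of 0.36 at the transition state and O8-C7 with a bond order of 0.47. Inside the partners there are C1-N9 with a bond order of 1.40, C3-C7 with a bond order of 1.39 and N9-O8 with a bond order of 1.17. Put as progress, C1-C3 has made 37% of its change in bond order, and O8-C7 has made 47% of its change in bond order. On average the two forming bonds stand at 42% of their change in bond order. Position on the path is the next question: the blind forecast that the transition state would be early does not hold: the saddle point is central. As for the motion at the saddle point, C1-C3 makes up 61% of the stretching of the two forming bonds in the imaginary mode, and O8-C7 makes up 39% of the stretching of the two forming bonds in the imaginary mode.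

How do the orbitals of the two partners line up? The gap from the HOMO of partner B to the LUMO of partner A at B3LYP-D3(BJ)/def2-SVP, 6.6 eV, is larger than the gap from the HOMO of partner A to the LUMO of partner B at B3LYP-D3(BJ)/def2-SVP, 4.1 eV.

Energies come in here, and the convention goes down once: energies are given in electronic energy at ωB97M-V/def2-TZVP//B3LYP-D3(BJ)/def2-SVP in the gas phase and a barrier is counted from the separated molecules, unless something else is named. Now split the barrier into distortion and interaction: the 13.9 kcal/mol of electronic energy to distort partner A, the 10.3 kcal/mol of electronic energy to distort partner B and the electronic interaction energy of -20.1 kcal/mol between them add up to the barrier of 4.1 kcal/mol in electronic energy above the separated molecules at B3LYP-D3(BJ)/def2-SVP in the gas phase. What does a surrounding medium do to that same barrier? Going from the gas phase to a conductor-like polarizable continuum model of acetonitrile at B3LYP-D3(BJ)/def2-SVP, in electronic energy, raises the barrier, counted from the separated molecules, by 1.9 kcal/mol. Going from the gas phase to a conductor-like polarizable continuum model of toluene at B3LYP-D3(BJ)/def2-SVP, in electronic energy, moves the barrier, counted from the separated molecules, by 0.9 kcal/mol: the two values count as about the same. The step as a whole comes with a -31.1 kcal/mol reaction energy in electronic energy between the separate, relaxed molecules of the two sides at ωB97M-V/def2-TZVP//B3LYP-D3(BJ)/def2-SVP in the gas phase.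

Finally the height of the barrier across the functionals. With the saddle point and the minima on both sides kept as optimised at B3LYP-D3(BJ)/def2-SVP, the barrier in electronic energy above the separated molecules in the gas phase comes to 4.1 kcal/mol at B3LYP-D3(BJ)/def2-SVP, 8.4 kcal/mol at M06-2X/def2-TZVP, 5.4 kcal/mol at PBE0-D3(BJ)/def2-TZVP, 8.4 kcal/mol at ωB97X-D/6-311+G(d,p) and 8.3 kcal/mol at ωB97M-V/def2-TZVP. The blind forecast of 14.0 kcal/mol for the barrier in electronic energy above the separated molecules at ωB97M-V/def2-TZVP//B3LYP-D3(BJ)/def2-SVP in the gas phase was 5.7 kcal/mol too high.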